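Let us put the step on the board and read the bonds off it: `CC(C)O[C:3](/[CH:2]=[CH:4]\[CH:5]=[CH2:8])=[C:6]=O>>CC(C)O[C:3]1=[CH:2][CH:4]=[CH:5][CH2:8][C:6]1=O`. One bond has to be made, C6-C8, between the ketene carbon and the methylene end of the chain. Nothing is drawn as breaking outright. C6-C3, C2-C4 and C5-C8 each drop to a single bond, while C3-C2 and C4-C5 each rise to a double bond. The step drawn here, read from left to right, is a six-electron ring closure of a dienylketene to a cyclohexa-2,4-dienone.

What sits near the reacting atoms? C3 carries the isopropoxy group and is bonded to C6, so that ether oxygen stands right next to the carbon taking the new bond. The product holds a six-membered ring with a ketone in it.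

Now our questions. How far apart are C6 and C8 at the saddle point? How far has each bond moved there? Does C8 hand electrons to C6 on the way?

Bond orders are Wiberg bond orders in the IAO basis and charges are IAO charges, at B3LYP-D3(BJ)/def2-SVP. We find C6-C8 at 2.36 Å at the transition state, against C6-C8 at 1.53 Å at the product end of the path. For the new bond we read C6-C8 with a bond order of 0.21 at the transition state, and C6-C8 stands at 18% of its change in bond order. The two bonds headed for double bonds show C3-C2 with a bond order of 1.23 and C4-C5 with a bond order of 1.24. The three headed for single bonds show C6-C3 with a bond order of 1.41, C2-C4 with a bond order of 1.59 and C5-C8 with a bond order of 1.67. The transition state is early, and along the path the bonds change in one stage.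

And the electrons? Here we have a charge of 0.40 e on C6 at the reactant end of the path and a charge of 0.37 e on C6 at the transition state. Beside those stand a charge of -0.29 e on C8 at the reactant end of the path and a charge of -0.32 e on C8 at the transition state.

How high is the climb, then? The level is ωB97X-D/def2-TZVP//B3LYP-D3(BJ)/def2-SVP in the gas phase and the energies are given in free energy (low modes after Grimme, 1 atm), unless something else is named; a barrier is counted from the reactant at its lowest located minimum. The calculation gives a barrier in free energy (low modes after Grimme, 1 atm) above the reactant at its lowest located minimum at ωB97X-D/def2-TZVP//B3LYP-D3(BJ)/def2-SVP in the gas phase that comes to 9.8 kcal/mol.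

Where does the step end? For the two sides we have a -33.2 kcal/mol reaction energy in free energy (low modes after Grimme, 1 atm) between the separate, relaxed molecules of the two sides at ωB97X-D/def2-TZVP//B3LYP-D3(BJ)/def2-SVP in the gas phase.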